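The bonds to be made and broken can be read from the atom labels of `COC(=O)[C:7](C#N)=[N+:9]=[N-:5].N#CC[N:3]=[CH2:1]>>COC(=O)[C@@:7]1(C#N)[N:9]=[N:5][N:3](CC#N)[CH2:1]1`. As drawn, from left to right, this step is a 1,3-dipolar cycloaddition of a diazo compound to an imine. Two bonds form, C7-C1 and N5-N3, and no bond breaks. The diazo compound is built on C7, a carbon atom with no hydrogen: it bears a methyl ester group and a cyano group and is joined by a double bond to N9. N9 carries the formal positive charge of the diazo unit, and N5, the terminal atom of the chain, carries the formal negative charge. The imine has a methylene end, C1, with two hydrogens, joined by a double bond to N3. N3 bears a cyanomethyl group, a methylene carbon linked to a cyano group. The new bonds join the two ends of the chain C7, N9, N5 to the two atoms of the imine's double bond: C7 meets C1 and N5 meets N3. C7-N9 drops to a single bond, and C1-N3 drops to a single bond. Between N9 and N5 the structures show a double bond on both sides of the arrow. The ester group, the two cyano groups and the methylene carbon of the cyanomethyl group have no bond that changes as drawn. The product contains a new five-membered ring of two carbon and three nitrogen atoms and carries no formal charges. In it C7 bears C1, N9, the ester group and the cyano group and is drawn with a defined configuration, C1 bears C7, N3 and its two hydrogens, and N3 bears C1, N5 and the cyanomethyl group. Barriers from the separated molecules, in electronic energy, in the gas phase, on geometries optimised at B3LYP-D3(BJ)/def2-SVP. Between B3LYP/def2-SVP and B3LYP-D3(BJ)/def2-SVP this step's barrier moves by -9.0 kcal/mol: from 26.6 kcal/mol to 17.6 kcal/mol. That move has a median of -8.5 kcal/mol in its class (61 steps computed alike) and runs from -10.2 kcal/mol to -6.6 kcal/mol in eight of ten: this step lies inside that span. In eight of ten or more of these steps the class's median, added to the barrier at B3LYP/def2-SVP, gave the barrier at B3LYP-D3(BJ)/def2-SVP to within 1.9 kcal/mol: on a next step of the class computed alike allow for that much. For this step too the sum came within the allowance: 18.1 kcal/mol, 0.5 kcal/mol from its barrier at B3LYP-D3(BJ)/def2-SVP; without the median added the miss is 9.0 kcal/mol; this step is itself among the 61 steps counted.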